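`COC(=O)c1ccc(-[n:3]2[n:2][c:4](C)[o:7][c:5]2=O)cc1>>COC(=O)c1ccc([N-:3][N+:2]#[C:4]C)cc1.O=[C:5]=[O:7]`

`C[c:4]1[n:2][n:3](-c2c(F)c(F)c(F)c(F)c2F)[c:5](=O)[o:7]1>>C[C:4]#[N+:2][N-:3]c1c(F)c(F)c(F)c(F)c1F.O=[C:5]=[O:7]`

The two reactions shown share their class: either one, taken from left to right as drawn, is a loss of carbon dioxide from a 1,3,4-oxadiazol-2(3H)-one to a nitrile imine.

One group separates the two structures: the group on N3, which is a 4-(methoxycarbonyl)phenyl group in the 4-(methoxycarbonyl)phenyl member and a pentafluorophenyl group in the pentafluorophenyl member. The left-hand side of each reaction is one neutral molecule, built on a five-membered ring of two nitrogen atoms, two carbon atoms and one oxygen atom, with a methyl group on one ring carbon and an exocyclic carbonyl oxygen on the other. In the ring, N3 is bonded to N2 and C5, N2 to C4 by a double bond, and O7 to both C4 and C5. The right-hand side of each reaction is two molecules: carbon dioxide, which holds C5 and O7, and an open-chain nitrile imine, which holds the methyl-bearing C4, then N2, then N3. Two bonds of the ring are gone, C4-O7 and N3-C5, and no bond joins atoms that were unbonded on the left-hand side. C5-O7 rises to a double bond, and C4-N2 rises to a triple bond, with a formal positive charge on N2 and a formal negative charge on N3. The changed group sits on N3 on both sides, directly on an atom whose bond to C5 is gone. In the 4-(methoxycarbonyl)phenyl group the ester group stands para to the ring carbon bonded to N3, further off; the five fluorine atoms of the pentafluorophenyl group stand on the other five ring carbons.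

Structures are not part of the comparison: reactants and products are those of B3LYP-D3(BJ)/def2-SVP, and so are the harmonic frequencies; both reaction energies are defined alike: the difference between the separate, relaxed molecules of the two sides, with the left-hand side subtracted; a difference of 1.0 kcal/mol or less is too close to call; above that, the lower reaction energy is the more negative or less positive one; the reaction energies compared come from the single level B3LYP-D3(BJ)/def2-SVP, for the gas phase; free energy is meant at 298.15 K, with each molecule as an ideal gas at 1 atm; where one molecule becomes two, vibration is traded for the free motion of a further molecule, and the entropy so gained puts the reaction energy in free energy below the electronic one.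

In electronic energy the 4-(methoxycarbonyl)phenyl member shows a reaction energy of 43.6 kcal/mol, the pentafluorophenyl member one of 39.4 kcal/mol; the difference comes to 4.2 kcal/mol, and the lower value belongs to the pentafluorophenyl member.

In free energy the reaction energy of the 4-(methoxycarbonyl)phenyl member is 26.8 kcal/mol and that of the pentafluorophenyl member 22.0 kcal/mol; the two differ by 4.8 kcal/mol, with the pentafluorophenyl member the lower.

The pentafluorophenyl member's reaction energy less the 4-(methoxycarbonyl)phenyl member's equals the energy of an exchange on paper, in which the pentafluorophenyl member's reaction runs forwards and the 4-(methoxycarbonyl)phenyl member's backwards.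

The step from electronic energy to free energy changes the reaction energy of the 4-(methoxycarbonyl)phenyl member by -16.8 kcal/mol and that of the pentafluorophenyl member by -17.4 kcal/mol: the difference goes from -4.2 kcal/mol to -4.8 kcal/mol, a change of 0.6 kcal/mol.

For 86 pairs from 41 reactions of the class, 0.3 kcal/mol is the median size of a difference's change, 16.4 kcal/mol that of a reaction energy's shift; in eight pairs out of ten the change is 0.7 kcal/mol or less; of 49 pairs with a lower member in electronic energy, that member is still the lower in free energy in 44, the other one in none, and the call is too close in 5; this pair was itself counted.

Given a further pair from this class, the difference in electronic energy serves as the estimate in free energy, to within 0.7 kcal/mol eight times out of ten; of the 49 ranked pairs the ranking survives in 44; the 0.3 kcal/mol of a difference compares with 16.4 kcal/mol for a reaction energy on its own: at least double; the 0.7 kcal/mol reflects how the differences scatter, not how accurate the harmonic treatment is.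

Carried over unchanged, this pair's difference would be off by 0.6 kcal/mol, within the 0.7 kcal/mol allowed; the pentafluorophenyl member stays the lower member, in electronic energy and in free energy.

How often such an estimate holds was counted on some computed cases of the class; for further cases it may hold less often.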